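`CC[c:1]1o[cH:4][cH:9][cH:6]1.N#C/[CH:3]=[CH:8]/Cl`

Whatever the path, C3-C8 drops to a single bond, C1-C6 and C9-C4 drop to single bonds, and C6-C9 rises to a double bond. Two new carbon-carbon bonds form as well, and the fork lies in which atoms they join. The furan `CC[c:1]1o[cH:4][cH:9][cH:6]1` carries the ethyl group on C1 and a hydrogen on C4, the two ring carbons next to the oxygen. The alkene `N#C/[CH:3]=[CH:8]/Cl` carries the cyano group on C3 and the chlorine on C8. On the ortho paths, C1-C3 and C4-C8 form, and the carbon with the ethyl group ends up bonded to the carbon with the cyano group. On the meta paths, C1-C8 and C4-C3 form, and the carbon with the ethyl group ends up bonded to the carbon with the chlorine. Each pairing goes by two names, endo and exo, and on all four paths the reacting atoms form a ring of six atoms at the transition state. The endo ortho path is written `CC[c:1]1o[cH:4][cH:9][cH:6]1.N#C/[CH:3]=[CH:8]/Cl>>CC[C@:1]12O[C@H:4]([CH:9]=[CH:6]1)[C@@H:8](Cl)[C@@H:3]2C#N`. The four products are `CC[C@@]12C=C[C@@H](O1)[C@@H](Cl)[C@@H]2C#N` (endo ortho), `CC[C@@]12C=C[C@@H](O1)[C@@H](C#N)[C@@H]2Cl` (exo meta), `CC[C@]12C=C[C@H](O1)[C@@H](C#N)[C@@H]2Cl` (endo meta) and `CC[C@@]12C=C[C@@H](O1)[C@H](Cl)[C@H]2C#N` (exo ortho).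

Charges are IAO charges and bond orders are Wiberg bond orders in the IAO basis, at B3LYP-D3(BJ)/def2-SVP. How long is each new bond at each transition state? How high is each barrier? Do the ortho and meta pairings stand apart, and does the name endo or exo separate anything?

The optimised geometry shows C1-C3 at 2.34 Å and C4-C8 at 1.95 Å at the transition state of the endo ortho path. Energies are given in electronic energy at ωB97M-V/def2-TZVP//B3LYP-D3(BJ)/def2-SVP in the gas phase, unless something else is named, and a barrier is counted from the separated molecules. That structure has a barrier of 18.0 kcal/mol in electronic energy above the separated molecules at ωB97M-V/def2-TZVP//B3LYP-D3(BJ)/def2-SVP in the gas phase on the endo ortho path. Then, C4-C3 at the transition state of the exo meta path, 2.27 Å, is longer than C1-C8, 1.99 Å. This saddle point has a barrier of 18.5 kcal/mol in electronic energy above the separated molecules at ωB97M-V/def2-TZVP//B3LYP-D3(BJ)/def2-SVP in the gas phase on the exo meta path. Turning to the other meta path, C1-C8 at the transition state of the endo meta path, 2.08 Å, is shorter than C4-C3, 2.17 Å. This geometry comes to a barrier of 19.5 kcal/mol in electronic energy above the separated molecules at ωB97M-V/def2-TZVP//B3LYP-D3(BJ)/def2-SVP in the gas phase on the endo meta path. The computed structure of the remaining path shows C1-C3 at 2.54 Å and C4-C8 at 1.87 Å at the transition state of the exo ortho path, and that path has a barrier of 17.3 kcal/mol in electronic energy above the separated molecules at ωB97M-V/def2-TZVP//B3LYP-D3(BJ)/def2-SVP in the gas phase on the exo ortho path.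

Now the paths can be set side by side. For the ortho pair, the barrier in electronic energy above the separated molecules at ωB97M-V/def2-TZVP//B3LYP-D3(BJ)/def2-SVP in the gas phase of the exo ortho path and that of the endo ortho path lie 0.7 kcal/mol apart, which counts as about the same. The exo ortho path and the endo ortho path lie too close to name a winner. Among the exo paths, the barrier in electronic energy above the separated molecules at ωB97M-V/def2-TZVP//B3LYP-D3(BJ)/def2-SVP in the gas phase on the exo ortho path, 17.3 kcal/mol, is lower than that on the exo meta path, 18.5 kcal/mol. Among the endo paths, the barrier in electronic energy above the separated molecules at ωB97M-V/def2-TZVP//B3LYP-D3(BJ)/def2-SVP in the gas phase on the endo meta path, 19.5 kcal/mol, is higher than that on the endo ortho path, 18.0 kcal/mol. For the meta pair, the barrier in electronic energy above the separated molecules at ωB97M-V/def2-TZVP//B3LYP-D3(BJ)/def2-SVP in the gas phase on the endo meta path, 19.5 kcal/mol, and that on the exo meta path, 18.5 kcal/mol, are about the same. The spread comes to a range of 2.2 kcal/mol between the lowest and the highest value of the barrier in electronic energy above the separated molecules at ωB97M-V/def2-TZVP//B3LYP-D3(BJ)/def2-SVP in the gas phase in the series.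

What separates the transition states themselves? In the ortho pair the question is which new bond has come further. C4-C8 is further along than C1-C3 at the transition state of the endo ortho path, and at the transition state of the exo ortho path, C1-C3 is less advanced than C4-C8. For the place of each saddle point on its path, the transition state is central in all four paths.

Charge on the two alkene carbons comes next. The structures show C3 with a charge of -0.25 e at the transition state of the endo ortho path and C8 with a charge of -0.12 e. Beside them stand C8 with a charge of -0.13 e at the transition state of the exo meta path and C3 with a charge of -0.23 e. The third pair of values is C8 with a charge of -0.15 e at the transition state of the endo meta path and C3 with a charge of -0.22 e. The fourth is C3 with a charge of -0.27 e at the transition state of the exo ortho path and C8 with a charge of -0.10 e.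

The four products remain to be compared. In rising order of the reaction energy in electronic energy between the separate, relaxed molecules of the two sides at ωB97M-V/def2-TZVP//B3LYP-D3(BJ)/def2-SVP in the gas phase: the endo ortho path, -16.5 kcal/mol, and the exo meta path, -16.1 kcal/mol, and the exo ortho path, -16.0 kcal/mol, and the endo meta path, -15.7 kcal/mol, about the same.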